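In the step `COC(=O)C[C:8]1=[C:6](c2ccccc2)[O:9][C:5](=[O:7])[C:2]1=[O:3]>>COC(=O)C[C:8]([C:6](c1ccccc1)=[O:9])=[C:2]=[O:3].[C-:5]#[O+:7]`, a phenyl group sits on C6 and a methylene bearing a methyl ester group sits on C8. As drawn, from left to right, this step is a loss of carbon monoxide from a furan-2,3-dione to an alpha-oxoketene. The reactant `COC(=O)C[C:8]1=[C:6](c2ccccc2)[O:9][C:5](=[O:7])[C:2]1=[O:3]` is a single molecule built on a five-membered ring of four carbons and one oxygen. O9 is the ring oxygen, bonded to C5 and C6. C5 bears O7 as a carbonyl group and is bonded to C2, which bears O3 as a second carbonyl group. C8 and C6 share the one carbon-carbon double bond of the ring, and C2 is bonded to C8. The product side holds two molecules. One is `COC(=O)C[C:8](=[C:2]=[O:3])[C:6](=[O:9])c1ccccc1`, the alpha-oxoketene, in which the five-membered ring is gone. The other is `[C-:5]#[O+:7]`, carbon monoxide, made of C5 and O7. Two bonds break, O9-C5 and C5-C2, and both end at C5. Breaking O9-C5 opens the ring at its oxygen, and breaking C5-C2 separates the carbon monoxide unit from the remaining carbon chain. No new bond joins two atoms that were unbonded in the reactant. O9-C6 rises to a double bond, and C6 becomes a ketone carbon. C8-C6 drops to a single bond. C2-C8 rises to a double bond, and C2 becomes the central carbon of the ketene. C5-O7 rises to a triple bond, with a formal negative charge on C5 and a formal positive charge on O7. Energies, geometries and harmonic frequencies alike come from B3LYP-D3(BJ)/def2-SVP, gas phase; both reaction energies are taken between the separate, relaxed molecules of the two sides, the reactant side's energy being taken off the product side's; the class is one in which one molecule becomes two. A correction of -4.7 kcal/mol leads from this step's reaction energy of 24.4 kcal/mol in electronic energy to 19.7 kcal/mol with zero-point energy. The correction is a change in zero-point energy, the energy that every vibration keeps even at absolute zero: two molecules made from one have fewer vibrations together than the one had. Over all 8,144 computed steps in which one molecule becomes two, whatever their class, none larger than 24 non-hydrogen atoms, the corrections have their median at -3.8 kcal/mol; -5.0 kcal/mol to -2.4 kcal/mol holds four in five; so a step of no known class is estimated by its electronic reaction energy less 3.8 kcal/mol, with 1.4 kcal/mol as the margin. The 350 steps counted for this class have their median correction at -4.3 kcal/mol, and four in five of the corrections lie between -4.5 kcal/mol and -3.9 kcal/mol; this step lies under that range. Knowing the class sharpens the estimate: take 4.3 kcal/mol off the electronic reaction energy of a further step to reach the one with zero-point energy, margin 0.4 kcal/mol, as far as that range reaches from the median; it is the correction's spread that the margin measures: how accurate the reaction energy is at this level is another matter. This step by the coarser rule: 20.6 kcal/mol, against 19.7 kcal/mol from the calculation, a gap of 0.9 kcal/mol, inside that rule's margin of 1.4 kcal/mol. With the class known, 24.4 kcal/mol less 4.3 kcal/mol comes to 20.1 kcal/mol, which leaves 0.4 kcal/mol to the computed 19.7 kcal/mol, inside the class's margin of 0.4 kcal/mol; here the class's rule comes nearer; since the class's margin is the longer side of the class's range, a step beyond the end nearer the median can still lie inside that margin. This step's electronic reaction energy is better taken from ωB97M-V/def2-TZVP, which on the same geometries gives +15.4 kcal/mol.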